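The forecaster could see the two drawn molecules, the product, the list of bonds that change and the method to be used; it could see no energy, no distance and no bond order. The structures themselves say this much: partner A is `[CH2:3]=[CH:1][C:7](=[CH2:4])F`, which bears C1, C3, C4 and C7, and partner B is `O=C1[CH:5]=[CH:6]C(=O)C(Br)=C1`, which bears C5 and C6. In partner A a fluorine sits on C7, and C7 is joined to the methylene end C4 and to C1, which in turn carries the methylene end C3. In partner B the carbons C5 and C6 are joined by a double bond, each stands next to a carbonyl group, and the bromine sits on the other double bond of the six-membered ring. The whole change is `F[C:7]([CH:1]=[CH2:3])=[CH2:4].O=C1C=C(Br)C(=O)[CH:6]=[CH:5]1>>O=C1C=C(Br)C(=O)[C@@H:6]2[CH2:3][CH:1]=[C:7](F)[CH2:4][C@H:5]12`. C3-C6 forms and C4-C5 forms, so a new six-membered ring closes onto the old one. C3-C1 drops to a single bond, C7-C4 drops to a single bond, C6-C5 drops to a single bond, and C1-C7 rises to a double bond.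

From these structures the forecaster reasoned that two carbonyl groups next to C5 and C6 should make partner B a willing acceptor of the four-carbon unit. It thought that the bromine would bring the orbitals of partner B down further, so that the orbital gap between the partners should be small. The forecaster judged the fluorine to be a weak donor through its lone pairs, which should help the addition slightly. It reasoned that joining two free molecules would add to the free-energy barrier, and it expected a figure that still reflected an easy addition. For the geometry, the forecaster pictured both new bonds as still long at the saddle point. It argued that C4 should be the less nucleophilic end because it is attached directly to the fluorinated carbon, so that C4-C5 would be the longer of the two contacts and C3-C6 the shorter; that premise is probably mistaken, since lone-pair donation from the fluorine tends to make C4 the more nucleophilic end. The forecaster concluded that the saddle point would come before much geometric change and assigned it as early.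

The located saddle point is the exo one; its reacting atoms form a ring of six atoms, and it has a single imaginary frequency of 445i cm-1. The optimised structure has a C3-C6 distance of 2.30 Å at the transition state. On this contact, the forecast of 2.22 Å for C3-C6 was 0.08 Å too short, which counts as a hit. The other new contact appears with a C4-C5 distance of 2.21 Å. The forecast of 2.30 Å for C4-C5 was 0.09 Å too long, which counts as a hit. The guess that C4-C5 would be the longer of the two contacts did not hold, however: it is the shorter. Both contacts end as ordinary single bonds, with a C3-C6 distance of 1.55 Å at the product end of the path and a C4-C5 distance of 1.53 Å.

How far the bonding has come is a matter of bond orders, and by bond order is meant the Wiberg bond order in the IAO basis, by charge the IAO charge, at B3LYP-D3(BJ)/def2-SVP. In the calculation C3-C6 has covered 33% of the way to its product bond order at the transition state, and C4-C5 has covered 37% of the way to its product bond order. The average follows: on average the two forming bonds stand at 35% of their change in bond order. As to where the saddle point lies along the path, the blind forecast that the transition state would be early holds: the transition state is early.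

The orbital energies of the separate partners can now be set beside each other: the gap from the HOMO of partner B to the LUMO of partner A at B3LYP-D3(BJ)/def2-SVP, 6.4 eV, is larger than the gap from the HOMO of partner A to the LUMO of partner B at B3LYP-D3(BJ)/def2-SVP, 2.8 eV. Electron density moves accordingly, since partner A has given up 0.17 e of charge at the transition state.

There remains the height of the saddle point. A convention comes with it: unless something else is named, an energy here is a free energy (low modes after Grimme, 1 atm) at ωB97M-V/def2-TZVP on geometries from B3LYP-D3(BJ)/def2-SVP in the gas phase, and a barrier is counted from the separated molecules. The product side lies at a -25.6 kcal/mol reaction energy in free energy (low modes after Grimme, 1 atm) between the separate, relaxed molecules of the two sides at ωB97M-V/def2-TZVP//B3LYP-D3(BJ)/def2-SVP in the gas phase. The climb to the exo saddle point comes out as a barrier of 32.4 kcal/mol in free energy (low modes after Grimme, 1 atm) above the separated molecules at ωB97M-V/def2-TZVP//B3LYP-D3(BJ)/def2-SVP in the gas phase. Against that figure, the blind forecast of 22.5 kcal/mol for the barrier in free energy (low modes after Grimme, 1 atm) above the separated molecules at ωB97M-V/def2-TZVP//B3LYP-D3(BJ)/def2-SVP in the gas phase was 9.9 kcal/mol too low.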